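Start with the ring of atoms where the bonds change, in `C[Si](C)(C)[N:1]=[N+:6]=[N-:7].O=[N+]([O-])[CH:9]=[CH2:8]>>C[Si](C)(C)[N:1]1[N:6]=[N:7][CH2:8][C@@H:9]1[N+](=O)[O-]`: at the saddle point N1, N6, N7, C8 and C9 make a ring of five. Three of those atoms come from one molecule and two from the other, and I want each one straight.

The azide is trimethylsilyl azide, `C[Si](C)(C)[N:1]=[N+:6]=[N-:7]`. Its nitrogen chain runs N1, N6, N7. N1 carries the silicon atom with its three methyl groups, N6 is the middle nitrogen with a formal plus charge, and N7 is the terminal nitrogen with a formal minus charge and no substituent. The alkene is nitroethene, `[CH2:8]=[CH:9][N+](=O)[O-]`. C9 bears the nitro group and one hydrogen, and C8 is a methylene end with two hydrogens.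

As drawn, from left to right, this step is a 1,3-dipolar cycloaddition of an azide to an alkene.

Now the bookkeeping. Two bonds form: N1-C9 joins the silyl-bearing nitrogen to the nitro-bearing carbon, and N7-C8 joins the terminal nitrogen to the methylene end. Nothing is drawn as breaking. N1-N6 drops to a single bond, and C9-C8 drops to a single bond. In the drawn product N6 is double-bonded to N7, and the formal charges on those two nitrogens are gone.

Check the product, `C[Si](C)(C)[N:1]1[N:6]=[N:7][CH2:8][C@@H:9]1[N+](=O)[O-]`, atom by atom. N1 has three neighbours: silicon, N6 and C9. C9 has four: N1, C8, the nitro nitrogen and one hydrogen, and it is drawn as a stereocentre. C8 has N7, C9 and its two hydrogens. N7 has two neighbours, N6 and C8.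

The substituents stay where they started. The silyl group is on N1 from one end of the arrow to the other, and the nitro group is on C9 with its own formal charges as drawn in the alkene. As drawn, then, the two substituted atoms, N1 and C9, end up directly bonded to each other, while the unsubstituted termini, N7 and C8, make the other new bond.

A bond's progress is the share made of its change in Wiberg bond order from end to end of the path; the energies, electronic, in the gas phase, at B3LYP-D3(BJ)/def2-SVP, count from the complex of the two partners. 20.5 kcal/mol up to the saddle point, -15.3 kcal/mol from end to end of the path. At the saddle point N1-C9 measures 2.10 Å (bond order 0.36) and N7-C8 measures 1.98 Å (bond order 0.48). 41%: so far, on the mean, the two forming bonds have come at the saddle point; over 434 steps of the class, computed alike, the median is 35%, and the middle eight tenths run from 26% to 39%: this step lies over the upper end of that span. Up to a reaction energy of -21.0 kcal/mol, their median, these steps make up the more downhill half, with saddle points at a median of 34%; the other half at 37%: in this class the bonds have come less far at the saddle points of the more downhill steps; this step is of the less downhill half. Beside two other classes computed alike, from the most downhill on, each with its median reaction energy and the median of how far the bonds have come at its saddle points: 65 steps of the kind a loss of carbon dioxide from a dioxazolone to an isocyanate (the Lossen type): -46.0 kcal/mol, 45%; this step's own class, 434 steps: -21.0 kcal/mol, 35%; 284 steps of the kind a four-electron ring opening of a 1-azetine: -6.2 kcal/mol, 46%. A next step of this step's class has 9 points to allow for around the class's median: eight of ten or more of its steps keep within that; less far the more downhill that next step is.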